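`CC/[CH:8]=[CH:1]/[CH:3]=[CH2:9].N#C[C:4]#[CH:7]>>CC[C@@H:8]1[CH:1]=[CH:3][CH2:9][CH:7]=[C:4]1C#N`

`C[Si](C)(C)/[CH:8]=[CH:1]/[CH:3]=[CH2:9].N#C[C:4]#[CH:7]>>C[Si](C)(C)[C@@H:8]1[CH:1]=[CH:3][CH2:9][CH:7]=[C:4]1C#N`

Each of the two reactions drawn here, read from left to right, is a Diels-Alder reaction with an alkyne as the dienophile.

One group is changed between the two drawings: the ethyl member has an ethyl group on C8, and the trimethylsilyl member has a trimethylsilyl group on that same atom, attached through silicon. The rest of the drawing is common to both. The open-chain partner is a conjugated diene running C8, C1, C3, C9, with double bonds between C8 and C1 and between C3 and C9; C9 is its methylene end. The other partner is a small alkyne: C4 and C7 are joined by a triple bond, C4 carries a cyano group and C7 carries a hydrogen. In both reactions, two bonds form: C9-C7 joins one end of the diene to the alkyne, and C8-C4 joins the other end. In the same step, C1-C8 and C9-C3 each drop to a single bond, C3-C1 rises to a double bond, and C7-C4 drops to a double bond. The changed group therefore stands directly on a reacting atom, one that gains a new bond. Each product is a six-membered carbon ring, closed through C8, C1, C3, C9, C7 and C4, with the changed group on C8 and the cyano group on the neighbouring C4.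

The numbers compared are electronic energies in the gas phase; both levels use one set of geometries, optimised at B3LYP-D3(BJ)/def2-SVP; which barrier is the lower is said only for gaps over 1.0 kcal/mol; both members' barriers are counted from the separated molecules.

The ethyl member's barrier stands at 17.7 kcal/mol and the trimethylsilyl member's at 20.8 kcal/mol at B3LYP/def2-SVP, a gap of 3.1 kcal/mol with the ethyl member as the lower.

At B3LYP-D3(BJ)/def2-SVP the calculation gives 10.2 kcal/mol for the ethyl member and 11.2 kcal/mol for the trimethylsilyl member: the two lie 1.0 kcal/mol apart, too close to call.

Between B3LYP/def2-SVP and B3LYP-D3(BJ)/def2-SVP the two barriers move by -7.5 kcal/mol (the ethyl member) and -9.6 kcal/mol (the trimethylsilyl member); taken as the trimethylsilyl member's barrier less the ethyl member's, the gap is +3.1 kcal/mol at B3LYP/def2-SVP and +1.0 kcal/mol at B3LYP-D3(BJ)/def2-SVP, a move of 2.1 kcal/mol.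

For the 215 pairs counted in this class, which 239 reactions make up, the median size of a barrier's move is 8.9 kcal/mol, that of a gap's move 0.4 kcal/mol; 1.2 kcal/mol or less is the move of eight gaps in ten; of the 133 pairs whose gap is called at B3LYP/def2-SVP, the order at B3LYP-D3(BJ)/def2-SVP is the same in 114, the reverse in none and too close to call in 19; the class's count takes in this pair too.

Turning to a further pair of the class, carry the gap over from B3LYP/def2-SVP to B3LYP-D3(BJ)/def2-SVP unchanged and allow 1.2 kcal/mol, which covers eight cases of ten; a single barrier is another matter: its median move, 8.9 kcal/mol, is at least twice the gap's, 0.4 kcal/mol; what is counted is what the change of level does to a pair's gap, not the error of either level.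

For this pair the gap's move is 2.1 kcal/mol: beyond the 1.2 kcal/mol that covers eight cases of ten; the ethyl member has the lower barrier at B3LYP/def2-SVP; at B3LYP-D3(BJ)/def2-SVP the two are too close to call.

How often such an estimate holds was counted on some computed cases of the class; for further cases it may hold less often.

B3LYP-D3(BJ)/def2-SVP puts the barriers too low: on the same geometries ωB97M-V/def2-TZVP gives 18.4 kcal/mol for the ethyl member and 19.4 kcal/mol for the trimethylsilyl member.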